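`CC(=O)[N-:1][N+:9](C)=[CH2:7].NC(=O)[CH:2]=[CH2:8]`

Which bonds have to be made and which broken among N1, C2, C7, C8 and N9 in `CC(=O)[N-:1][N+:9](C)=[CH2:7].NC(=O)[CH:2]=[CH2:8]>>CC(=O)[N:1]1[N:9](C)[CH2:7][CH2:8][C@@H:2]1C(N)=O`?

As drawn, from left to right, this step is a 1,3-dipolar cycloaddition of an azomethine imine to an alkene.

What does each partner bring? The dipole `[CH2:7]=[N+:9](C)[N-:1]C(C)=O` offers a chain of three atoms: N1, N9 and C7. N1 carries the negative formal charge and an acetyl group. N9 carries the positive formal charge and a methyl group; it is joined to N1 by a single bond and to C7, a methylene end, by a double bond. The alkene `[CH2:8]=[CH:2]C(N)=O` has C8 as its methylene end, and C2 bears a carbamoyl group and one hydrogen.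

Which bonds change? Two bonds form: C7-C8 joins the two methylene ends, and N1-C2 joins the anionic nitrogen to the carbon with the carbamoyl group. C7-N9 drops to a single bond, and C8-C2 drops to a single bond. No bond breaks outright.

What is new in the product `CC(=O)[N:1]1[C@@H:2](C(N)=O)[CH2:8][CH2:7][N:9]1C`? It has a five-membered ring of N1, N9, C7, C8 and C2. Both formal charges are gone, and C2 is now a stereocentre, drawn as a single configuration.

Measured from the separated molecules, the two barriers share one level, B3LYP-D3(BJ)/def2-SVP in the gas phase, which also gave geometries and harmonic frequencies; in this class two molecules meet at the saddle point. Zero-point energy is what a molecule's vibrations keep at absolute zero; a barrier takes in its change from starting point to saddle point.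

In electronic energy the barrier is 2.1 kcal/mol, with zero-point energy 4.1 kcal/mol: this step's correction comes to +2.0 kcal/mol. +1.5 kcal/mol is the median correction over 101 of the class's steps, and +1.2 kcal/mol to +1.7 kcal/mol holds four in five of them; the step told here lies over that range.

With 1.5 kcal/mol added, the electronic barrier met the barrier with zero-point energy within 0.3 kcal/mol in at least four of five counted steps; the same serves for a further step of the class. Applied here the rule yields 3.6 kcal/mol, the calculation 4.1 kcal/mol; that leaves 0.5 kcal/mol, which is outside the margin.

How often such an estimate holds was counted on some computed cases of the class; for further cases it may hold less often.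

This step's numbers are for its exo transition state.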